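Which groups sit on the reacting atoms in `Brc1ccc([S@:5]([S:6][CH3:3])=[O:2])cc1>>[CH2:3]=[S:6].Brc1ccc([S:5][OH:2])cc1`? The reactant is drawn with S5 as a stereocentre. S5 bears O2, S6 and a benzene ring, and a bromine stands para to S5 on that ring. S6 links S5 to C3, the carbon of a methyl group, and H3 is one of the three hydrogens of that group.

The step drawn here, read from left to right, is a syn elimination of a thiosulfinate over five centres, giving a thiocarbonyl compound and a sulfenic acid.

Which bonds change, and between which atoms? H3 passes from C3 to O2: the H3-C3 bond breaks and the H3-O2 bond forms. The S6-S5 bond breaks, which parts the two sulfur atoms. The C3-S6 bond rises to a double bond, and the S5-O2 bond drops to a single bond.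

What does each product contain? In the sulfenic acid `[OH:2][S:5]c1ccc(Br)cc1`, S5 has two bonded partners, the bromine-bearing ring and O2, and O2 carries the former H3 as a hydroxyl group. The thiocarbonyl compound `[CH2:3]=[S:6]` consists of S6 doubly bonded to C3, and C3 bears two hydrogens.

All barriers rest on electronic energies from B3LYP-D3(BJ)/def2-SVP; a barrier is counted from the reactant at its lowest located minimum; the structures are the gas-phase ones throughout, and a solvent model is laid on them in single-point calculations. This step has a barrier of 18.3 kcal/mol in the gas phase and one of 19.1 kcal/mol in a conductor-like polarizable continuum model of acetonitrile; the shift with the change of medium is +0.8 kcal/mol. In the class as counted, 89 steps, this change of medium moves the barrier by +0.9 kcal/mol in the median; +0.1 kcal/mol to +1.5 kcal/mol covers eight of ten steps; this step, itself counted, lies within that span. Should a further step of the class come up, its barrier in the gas phase plus 0.9 kcal/mol stands for the one in the conductor-like model of acetonitrile; the margin that goes with the estimate is 0.8 kcal/mol (so far does the span reach from its median); such a margin leaves the continuum model's own error aside; at 0.8 kcal/mol the margin is over half of the median's 0.9 kcal/mol: the rule says which way the barrier shifts rather than how far. Carried out on this step, the rule gives 18.3 kcal/mol plus 0.9 kcal/mol, that is 19.2 kcal/mol; computed in the conductor-like model of acetonitrile, the barrier is 19.1 kcal/mol, a distance of 0.1 kcal/mol, inside the margin; the barrier in the gas phase, left as it is, lies 0.8 kcal/mol from the value computed in the conductor-like model of acetonitrile. The def2-SVP basis is too small for the bonds of oxidised sulfur. This step's gas-phase barrier is better taken from ωB97M-V/def2-TZVP, which on the same geometries gives 29.9 kcal/mol.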